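`CC[N+:4](=[CH2:2])[O-:9].FC[C:1]#[CH:3]>>CC[N:4]1[CH2:2][CH:3]=[C:1](CF)[O:9]1`

`CC[N+:4](=[CH2:2])[O-:9].c1coc(C[C:1]#[CH:3])n1>>CC[N:4]1[CH2:2][CH:3]=[C:1](Cc2ncco2)[O:9]1`

Taken from left to right as drawn, the one reaction is a 1,3-dipolar cycloaddition of a nitrone to an alkyne and so is the other.

The fluoro member and the oxazol-2-yl member share one left-hand molecule, the nitrone: N4 carries an ethyl group, a double bond to the methylene carbon C2 and a single bond to O9, with a positive formal charge on N4 and a negative one on O9. The other molecule on the left-hand side of each member is a terminal alkyne with the triple bond C3-C1; C3 bears a hydrogen, and C1 bears a methylene carbon that holds the varied group. The right-hand side of each member is one molecule with a ring of five atoms: N4, C2, C3, C1 and O9. Two bonds are new there: C2-C3 forms and O9-C1 forms. N4-C2 drops to a single bond, C3-C1 is a double bond on the right-hand side, and both formal charges are gone. The changed group is a fluorine atom in the fluoro member and an oxazol-2-yl ring, joined through its carbon between nitrogen and oxygen, in the oxazol-2-yl member. On both sides it stands on the methylene carbon attached to C1. That places it one carbon away from C1, on no atom whose bonds change.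

A reaction energy is, for both members, the difference between the separate, relaxed molecules of the two sides, left-hand side subtracted from right-hand side; the four numbers rest on the structures optimised at B3LYP-D3(BJ)/def2-SVP; which member has the lower, that is the more negative, reaction energy is said only for differences above 1.0 kcal/mol; neither the kind of energy nor the medium changes: each number is an electronic reaction energy in the gas phase.

At B3LYP/def2-SVP, -47.6 kcal/mol is computed as the reaction energy of the fluoro member, -45.9 kcal/mol as that of the oxazol-2-yl member: the fluoro member is lower in reaction energy by 1.7 kcal/mol.

At B3LYP-D3(BJ)/def2-SVP the reaction energy of the fluoro member is -52.6 kcal/mol and that of the oxazol-2-yl member -53.1 kcal/mol, 0.5 kcal/mol from each other: no lower member is named.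

The difference, the oxazol-2-yl member's reaction energy less the fluoro member's, is itself a reaction energy: that of a formal exchange, the oxazol-2-yl member's reaction run forwards and the fluoro member's run backwards.

Putting B3LYP-D3(BJ)/def2-SVP in place of B3LYP/def2-SVP shifts the fluoro member's reaction energy by -5.0 kcal/mol and the oxazol-2-yl member's by -7.2 kcal/mol; that takes the difference from +1.7 kcal/mol to -0.5 kcal/mol: a change of 2.2 kcal/mol.

Within the class (301 counted pairs from 307 reactions), signs aside, the median is 6.6 kcal/mol for a reaction energy's shift and 0.6 kcal/mol for a difference's change, and 1.3 kcal/mol bounds the change in eight pairs out of ten; 211 pairs can be ranked at B3LYP/def2-SVP, and at B3LYP-D3(BJ)/def2-SVP the ranking is unchanged in 178, reversed in none and lost, as too close, in 33; this pair is part of that count.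

In the case of one more pair from this class, the difference at B3LYP-D3(BJ)/def2-SVP can be put equal to the one at B3LYP/def2-SVP, a rule that is off by 1.3 kcal/mol or less eight times out of ten; the ranking is kept in 178 of 211 ranked pairs; single reaction energies are shifted at least twice as much, 6.6 kcal/mol against 0.6 kcal/mol in the median; agreement between the two settings is counted; the accuracy of either level is a separate matter.

This pair's own difference changes by 2.2 kcal/mol between the two settings, outside the rule's 1.3 kcal/mol; and a ranking is possible at B3LYP/def2-SVP (the fluoro member lower) but not at B3LYP-D3(BJ)/def2-SVP.

How often such an estimate holds was counted on some computed cases of the class; for further cases it may hold less often.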